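In the alkene `C[C:4](C1CCC1)=[CH2:5]`, C4 carries a methyl group and a cyclobutyl ring, and C5 is a methylene end. In the alkene `C[C:4](CC#N)=[CH2:5]`, C4 carries the same methyl group and a cyanomethyl group, and C5 is again a methylene end. The partner in both members is the nitrile ylide `C[C:1]#[N+:6][CH2-:7]`, with C7 as its methylene end and C1 as the carbon that bears a methyl group.

The two reactions are drawn as `C[C:1]#[N+:6][CH2-:7].C[C:4](C1CCC1)=[CH2:5]>>C[C:1]1=[N:6][CH2:7][CH2:5][C@@:4]1(C)C1CCC1` and `C[C:1]#[N+:6][CH2-:7].C[C:4](CC#N)=[CH2:5]>>C[C:1]1=[N:6][CH2:7][CH2:5][C@@:4]1(C)CC#N`. C7-C5 forms, C1-C4 forms, C1-N6 drops from a triple to a double bond, and C4-C5 drops to a single bond. Each product holds a five-membered ring. The group that varies stands on C4 itself, an atom that gains a bond. The cyclobutyl ring joins C4 directly through a ring carbon. In the cyanomethyl group, a methylene carbon stands between C4 and the cyano group.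

What should this change do to the barrier? The forecaster pictured the ylide as an electron-rich dipole with a nucleophilic end at C7. It reasoned that such a dipole would add faster to an alkene with a lowered empty orbital. It expected the cyanomethyl group to lower that orbital a little by inductive pull, and it expected the cyclobutyl group to raise it as a plain alkyl donor. The forecaster also thought the cyclobutyl ring would stand in the way of the forming C1-C4 bond, while it thought the slim cyanomethyl group would leave that bond freer. It thought the cyano group might add a favorable electrostatic contact with the positively polarized part of the dipole. The forecaster concluded that the cyanomethyl member would have the lower barrier, though it judged that none of these effects would be large with the group one carbon removed from the double bond.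

Unless the sentence names something else, read every energy as electronic energy at ωB97M-V/def2-TZVP on geometries from B3LYP-D3(BJ)/def2-SVP in the gas phase and every barrier as measured from the separated molecules. On the direction of the effect, the blind forecast that the cyanomethyl member would have the lower barrier holds: the barrier in electronic energy above the separated molecules at ωB97M-V/def2-TZVP//B3LYP-D3(BJ)/def2-SVP in the gas phase for the cyclobutyl member, 8.2 kcal/mol, is higher than that for the cyanomethyl member, 5.5 kcal/mol. The blind forecast of 2.0 kcal/mol for the gap by which the cyanomethyl member would lie below the other, both barriers taken in electronic energy above the separated molecules at ωB97M-V/def2-TZVP//B3LYP-D3(BJ)/def2-SVP in the gas phase, came out 0.7 kcal/mol too small, which counts as a hit. In the calculation, the barrier in electronic energy above the separated molecules at ωB97M-V/def2-TZVP//B3LYP-D3(BJ)/def2-SVP in the gas phase of the cyclobutyl member lies 2.7 kcal/mol above that of the cyanomethyl member.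

What do the two transition states hold? By bond order is meant the Wiberg bond order in the IAO basis, by charge the IAO charge, at B3LYP-D3(BJ)/def2-SVP. The transition state is early in both members.

The varied group stands on C4. The bond to ask about next is C1-C4, and beside it stands C7-C5 at the other end of the ylide. At the transition state of the cyanomethyl member, C7-C5 and C1-C4 are about equally far along. In the other member, C7-C5 and C1-C4 are about equally far along at the transition state of the cyclobutyl member.

How do the two members compare, atom by atom, at this point of the path? The two members are about the same in the share of its change in bond order that C1-C4 has made, the share of its change in bond order that C7-C5 has made, the charge on C1, the charge on C7, the charge on C4 and the charge on C5, all at the transition state.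

Where does the step end? Both paths close the five-membered ring, and the reaction energy in electronic energy between the separate, relaxed molecules of the two sides at ωB97M-V/def2-TZVP//B3LYP-D3(BJ)/def2-SVP in the gas phase for the cyanomethyl member, -77.3 kcal/mol, and that for the cyclobutyl member, -76.6 kcal/mol, are about the same.

And at the level that supplied the geometries? The barrier in electronic energy above the separated molecules at B3LYP-D3(BJ)/def2-SVP in the gas phase for the cyanomethyl member, 2.5 kcal/mol, is lower than that for the cyclobutyl member, 5.1 kcal/mol.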